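In the reactant of `FC(F)(F)[C:5]1=[C:8](C(F)(F)F)[C@@:3]2(C3CC3)O[C@@H:1]1[CH:7]=[CH:4]2>>FC(F)(F)[C:5]#[C:8]C(F)(F)F.C1CC1[c:3]1o[cH:1][cH:7][cH:4]1`, a trifluoromethyl group sits on each of the alkene carbons C5 and C8, a cyclopropyl group sits on the bridgehead carbon C3, and a hydrogen sits on the other bridgehead carbon, C1. As drawn, from left to right, this step is a retro-Diels-Alder loss of an alkyne from a 7-oxanorbornadiene to a furan. The reactant is bicyclic. The six carbons C1, C5, C8, C3, C4 and C7 form a six-membered ring, and the ring oxygen spans it from C1 to C3. Three bridges therefore join the two bridgeheads: the oxygen, the two-carbon alkene bridge C5-C8, which carries both trifluoromethyl groups and has no hydrogen, and the two-carbon alkene bridge C7-C4, which has one hydrogen on each carbon. C1 is bonded to C5, C7 and the oxygen, while C3 is bonded to C8, C4 and the oxygen and also carries the three-membered cyclopropyl ring. Two bonds break: C3-C8 and C1-C5. Each of them runs from a bridgehead to a carbon bearing a trifluoromethyl group. Both carbon-oxygen bonds stay in place, and the cyclopropyl ring stays intact. In the same step, C5-C8 becomes a triple bond, C3-C4 rises to a double bond, C7-C1 rises to a double bond, and C4-C7 drops to a single bond. The right-hand side holds two separate molecules: an alkyne with a trifluoromethyl group on each end, and a five-membered furan ring made of the oxygen, C1, C7, C4 and C3, in which C3 bears the cyclopropyl group and C1, C7 and C4 each bear one hydrogen. Barriers from the reactant at its lowest located minimum, in electronic energy, in the gas phase, on geometries optimised at B3LYP-D3(BJ)/def2-SVP. -2.8 kcal/mol: by so much this step's barrier moves from B3LYP-D3(BJ)/def2-SVP, 31.1 kcal/mol, to B3LYP-D3(BJ)/def2-TZVP, 28.3 kcal/mol. That move has a median of -1.6 kcal/mol in its class (153 steps computed alike) and runs from -2.4 kcal/mol to -1.2 kcal/mol in eight of ten: this step lies under the lower end of that span. In eight of ten or more of these steps the class's median, added to the barrier at B3LYP-D3(BJ)/def2-SVP, gave the barrier at B3LYP-D3(BJ)/def2-TZVP to within 0.8 kcal/mol: on a next step of the class computed alike allow for that much. Tried on this step: 29.5 kcal/mol expected, 28.3 kcal/mol found at B3LYP-D3(BJ)/def2-TZVP: off by 1.2 kcal/mol, outside the allowance. B3LYP-D3(BJ)/def2-TZVP puts this step's barrier too low: on the same geometries ωB97M-V/def2-TZVP gives 37.3 kcal/mol.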